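Let us start with what is drawn. Our reactant is `CC(=O)N/[CH:3]=[CH:2]/[CH2:1][CH2:6]/[CH:7]=[CH:9]/C`, an open chain with two alkenes. On one side the alkene C2-C3 carries the acetamido nitrogen on C3. On the other side the alkene C9-C7 carries a methyl group on C9. Between them sit the two methylene carbons, C1 and C6, joined to each other. The product is `CC(=O)N[C@@H:3]([C@@H:9](C)[CH:7]=[CH2:6])[CH:2]=[CH2:1]`.

Now the bookkeeping. C6-C1 breaks. C9-C3 forms, joining the two substituted alkene ends. C2-C3 drops to a single bond and so does C9-C7. C1-C2 rises to a double bond and so does C7-C6. The six reacting atoms form a ring at the transition state, and on the path we are looking at its shape is a boat.

What would one say from the structures alone? The forecaster reasoned that both substituents sit where they would stabilise allyl-like radical character in the two fragments. It therefore expected the breaking of the old sigma bond to run ahead of the closing of the new one. The forecaster thought the nitrogen and the methyl group should bring the barrier below that of the unsubstituted boat, while the boat shape should keep it above a chair. It also expected a single transition state with no intermediate, lying roughly midway between the two ends.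

Before we walk the path, two conventions. On energies: unless something else is named, an energy here is an electronic energy at B3LYP-D3(BJ)/def2-SVP in the gas phase, and a barrier is counted from the minimum at the reactant end of the path. And for the bonds, bond orders are Wiberg bond orders in the IAO basis.

We begin near the reactant end and look at the two sigma bonds, the old one between the methylenes and the new one between the substituted carbons: at 23% of the stretch of the path in which the bonds change the electronic energy at B3LYP-D3(BJ)/def2-SVP in the gas phase is 30.7 kcal/mol above the minimum at the reactant end of the path, with C9-C3 at 2.56 Å (bond order 0.09), C6-C1 at 2.01 Å (0.71).

Next we ask where the top of the path lies. The calculation places it so: the transition state comes at 51% of the stretch of the path in which the bonds change. The blind forecast that the transition state would be central holds: judged by how far the bond changes have come, the transition state is central.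

How high is it there? For the climb the calculation finds a barrier of 40.4 kcal/mol in electronic energy above the minimum at the reactant end of the path at B3LYP-D3(BJ)/def2-SVP in the gas phase. A single-point energy on the same geometries yields a barrier of 48.0 kcal/mol in electronic energy above the minimum at the reactant end of the path at ωB97M-V/def2-TZVP//B3LYP-D3(BJ)/def2-SVP in the gas phase. As to the height, the blind forecast of 38.0 kcal/mol for the barrier in electronic energy above the minimum at the reactant end of the path at B3LYP-D3(BJ)/def2-SVP in the gas phase came out 2.4 kcal/mol too low.

Now the sequence of the two sigma bonds. For the old bond, C6-C1 is half changed at 38% of the stretch of the path in which the bonds change. For the new bond, C9-C3 is half changed at 60% of that stretch. On this matter of sequence: the blind forecast that C6-C1 would change before C9-C3 along the path holds: along the path C6-C1 changes before C9-C3.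

Does anything interrupt the path between the two ends? Regarding its shape, the forecast that the path would run in one stage holds: the path runs in one stage.

Finally we move to the product end and look once again at the same two distances, where at 97% of the stretch of the path in which the bonds change the electronic energy at B3LYP-D3(BJ)/def2-SVP in the gas phase is 24.0 kcal/mol above the minimum at the reactant end of the path, with C9-C3 at 1.72 Å (bond order 0.85), C6-C1 at 2.79 Å (0.02).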